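Notes to self on the closure of `C/C(N)=C\C(N)=O` to `CC1(N)C=C(N)O1`, labelled `C/[C:4](N)=[CH:8]\[C:2](N)=[O:3]>>C[C:4]1(N)[O:3][C:2](N)=[CH:8]1`. The forecaster could see the two structures, the list of bonds that change, and the method and medium that were going to be used. It could see no energy, no distance and no bond order from the calculation itself.

What the drawings say. In the open chain, O3 is double-bonded to C2, C2 is joined to C8, and C8 is double-bonded to C4. C4 carries a methyl group and an amino group, and C2 carries the other amino group. In the product, C4-O3 forms, so a ring of four atoms closes: C4, O3, C2, C8. C4-C8 drops to a single bond, C2-C8 rises to a double bond, and C2-O3 drops to a single bond. There is just one new sigma bond. The reacting atoms at the transition state are the same four that make up the ring.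

Now the forecast. The forecaster reasoned that the amino group on C4 pushes electron density through C8 toward the carbonyl group, and that the amino group on C2 adds to this delocalization. It thought that the open chain is stabilized by this, and that the stabilization would be lost once C4 has four single bonds and O3 is a ring oxygen. The forecaster pictured the small ring as a costly product, so the closure should be strongly endothermic. The forecaster inferred that the transition state should therefore look like the product, with the new carbon-oxygen contact already fairly short and the ring nearly made. On the height, the forecaster argued that bringing the two chain ends into bonding distance should carry an intrinsic cost of its own, and that the loss of the delocalization would come on top. Hence the forecaster expected a high barrier and a late transition state.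

Now the calculation, geometry first. For the saddle point the calculation gives a C4-O3 distance of 1.92 Å at the transition state, with a single imaginary frequency of 254i cm-1. At the other end it gives a C4-O3 distance of 1.58 Å at the product end of the path. A convention to remember here: the bond orders are of Wiberg's kind, in the IAO basis and the charges are IAO charges. At the saddle point the calculation finds a C4-O3 bond order of 0.43 at the transition state and a C2-O3 bond order of 1.23. The carbon-carbon pair shows a C4-C8 bond order of 1.02 and a C2-C8 bond order of 1.48. As a share of the way, C4-O3 has made 56% of its change in bond order. On the charges, the calculation gives a charge of 0.19 e on C4 at the reactant end of the path and a charge of 0.33 e on C4 at the transition state. For the oxygen it gives a charge of -0.52 e on O3 at the reactant end of the path and a charge of -0.54 e on O3 at the transition state. As to the shape of the profile, the path runs in one stage.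

Energies next, and the convention for them: energies are given in electronic energy at B3LYP-D3(BJ)/def2-SVP in the gas phase, unless something else is named, and a barrier is counted from the minimum at the reactant end of the path. The calculation gives a 42.9 kcal/mol barrier in electronic energy above the minimum at the reactant end of the path at B3LYP-D3(BJ)/def2-SVP in the gas phase. For the whole step it gives a reaction energy of 40.5 kcal/mol in electronic energy between the minima at the two ends of the path at B3LYP-D3(BJ)/def2-SVP in the gas phase.

The verdicts, item by item. On the new bond: the blind forecast of 1.90 Å for C4-O3 at the transition state came out 0.02 Å too short, which counts as a hit. On where the saddle point lies along the path: the blind forecast that the transition state would be late does not hold: the transition state is central. On the height: the blind forecast of 38.0 kcal/mol for the barrier in electronic energy above the minimum at the reactant end of the path at B3LYP-D3(BJ)/def2-SVP in the gas phase came out 4.9 kcal/mol too low.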